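`C/[N+:6]([O-:9])=[CH:3]/C#N.C/[CH:1]=[N:4]/C`

The ring of atoms in which the bonds change has five members, N6, O9, C1, N4 and C3, and the step as drawn is `C/[N+:6]([O-:9])=[CH:3]/C#N.C/[CH:1]=[N:4]/C>>C[N:6]1[O:9][C@H:1](C)[N:4](C)[C@@H:3]1C#N`. The step drawn here, read from left to right, is a 1,3-dipolar cycloaddition of a nitrone to an imine. Left side: two separate molecules. The nitrone supplies O9, N6 and C3. O9 carries a formal negative charge, N6 carries a formal positive charge and a methyl group, and a double bond joins N6 to C3. C3 holds the cyano group and one hydrogen. The imine supplies C1 and N4, joined by a double bond. C1 holds a methyl group and one hydrogen, and N4 holds a methyl group. Right side: one molecule, a five-membered ring with single bonds all the way round and formal charges on neither N6 nor O9. Two bonds are new there. C3-N4 forms between the nitrone's carbon and the imine's nitrogen, and O9-C1 forms between the nitrone's oxygen and the imine's carbon. No atom leaves either molecule. C3-N6 drops to a single bond, and N4-C1 drops to a single bond. C1 and C3 are both drawn as stereocentres in the product, each with a set configuration. The two reaction energies told here are taken between the separate, relaxed molecules of the two sides, as the product side's energy less the reactant side's; the geometries, the harmonic frequencies and the energies all come from one level, B3LYP-D3(BJ)/def2-SVP in the gas phase; throughout this class two molecules become one; free energies are for ideal gases at 298.15 K, each species at 1 atm. A correction of +17.4 kcal/mol leads from this step's reaction energy of -18.1 kcal/mol in electronic energy to -0.7 kcal/mol in free energy. Two molecules end as one, so free motion has turned into vibration: the entropy term alone comes to +14.5 kcal/mol; the remaining +2.9 kcal/mol of the correction comes from zero-point energy and thermal enthalpy. Across all classes, over 22,021 computed steps in which two molecules become one (none larger than 28 non-hydrogen atoms), +18.1 kcal/mol is the median correction, and from +16.1 kcal/mol to +19.7 kcal/mol lie four in five; where no class is known, add 18.1 kcal/mol to the electronic reaction energy and keep a margin of 2.0 kcal/mol. That count is mostly of cycloadditions, though, and a whole class of any kind can lie outside its margin, often at about 15 kcal/mol. For the 73 steps counted in this class alone the correction has a median of +17.6 kcal/mol and spans +17.0 kcal/mol to +18.6 kcal/mol in four cases of five; the step told here stands inside that range. The finer rule puts the reaction energy in free energy of a further step of the class at its electronic reaction energy plus 17.6 kcal/mol, margin 1.0 kcal/mol (how far that range reaches from its median); both margins are on the correction between the two kinds of energy, neither on the level's own error. On this step the coarser rule gives 0.0 kcal/mol against -0.7 kcal/mol computed: 0.7 kcal/mol apart, inside the coarser rule's margin of 2.0 kcal/mol. By the class's rule the estimate is -18.1 kcal/mol plus 17.6 kcal/mol, or -0.5 kcal/mol: a gap of 0.2 kcal/mol to the computed -0.7 kcal/mol, inside that rule's margin of 1.0 kcal/mol; of the two the class's rule lands nearer.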